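Start with the drawing. `Cn1c2c([c:2](-[c:4]3[nH:11]c([nH][c:7]([c:12]3-[c:8]3[cH:3]n(c4ccc[cH:9][c:10]34)C)=[O:6])=O)[cH:5]1)cccc2` Begin at the methyl group on the nitrogen of the first indole, walk through its benzene ring to the fusion carbon C10, and step across to C8. From C8 a single bond leads to C12, which belongs to the uracil ring, the ring with two carbonyl groups and two ring nitrogens, and a second indole hangs on that ring as well. The bond C12-C8 is your moving part. What does it do? What happens here is the passage of two linked aromatic rings through one plane. And what sits around it? Next to the axis, C4 bears an aryl ring, C7 bears a carbonyl oxygen, C10 belongs to a fused ring and C3 bears a hydrogen. Every figure you meet below has one origin. The neural network potential OrbMol v2 yielded both geometries and energies.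

The forecaster had only the drawing and the motion to work from. The forecaster took this for a biaryl crowded around its axis, though the smaller ring of the indole splayed its substituents outward and relieved part of the strain. At the start the forecaster pictured the indoles splayed and partly stacked, with the moving ring turned well out of the uracil plane, as conjugation and contact between the indole faces balanced against the clashes of H3 and H9. In the flat form O6 was pressed against H9, but the forecaster judged that contact cheap and perhaps even helpful, as a polarised carbon-hydrogen bond facing a carbonyl oxygen is partly attractive. The main cost was placed on the other side, where H3 was driven into the ipso carbon C2 of the neighbouring indole. That indole, the forecaster reasoned, could turn almost perpendicular and bend away, while angle widening and ring puckering absorbed further strain. With regained conjugation offsetting a little and lost stacking adding a little, the forecaster settled on a moderate barrier.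

Now turn to the calculation. Before the turn the twist about C12-C8 is about 55°, at the saddle point 3°, after the turn about 80°. The forecast of 55° for the twist at the start met the computed value. What happens at the top of the path? At the saddle point C4 faces C3 and C7 faces C10. The torsion C4-C12-C8-C10 is 176° at the saddle point. Where C4 passes C3, C2···H3 closes to 2.31 Å at the saddle point, and where C7 passes C10, O6···H9 closes to 2.01 Å at the saddle. The angle C7-C12-C8 is 118° before the turn, 121° at the transition state and 118° after the turn. A turn about C2-C4 comes with the motion. What does the passage cost you? Counting starts at the starting minimum, with gas-phase electronic energy, save where noted. You pay a climb of 10.6 kcal/mol in electronic energy to the saddle point. The barrier comes from a single starting conformer. How did the forecast fare on that figure? The guess for the barrier in electronic energy, 10.0 kcal/mol, was 0.6 kcal/mol too low. On the other scale you read 11.4 kcal/mol as the free energy of activation at 298 K (low modes after Grimme). And how do the two ends of the turn compare? The end minus the start comes to 0.1 kcal/mol in electronic energy, and the two count as level, and the free energy of the step at 298 K comes to -0.2 kcal/mol. Keep one limit in mind. A second flat form, C4 beside C10, was left out. What stands behind all these figures? The potential aims to copy ωB97M-V/def2-TZVPD.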